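A: `c1c[cH:10][c:5]([c:7](c1)[O:3]C)-[c:8]1[c:2]2c(ncnc2[CH3:1])n([cH:9]1)[C@H]1[C@@H]([C@H](O)[C@@H](CO)O1)O` Begin at the sugar, a five-membered ring with a ring oxygen, hydroxyl groups on its carbons and a hydroxymethyl arm.

B: The sugar carbon beside that oxygen is bonded to a ring nitrogen of the fused bicycle. From that nitrogen the path runs along the five-membered ring through C9 to C8.

A: The bicycle also holds a six-membered ring with a pair of nitrogens, and a methyl group on that ring carries H1. From C8 the path crosses to C5, which sits in a benzene ring, and C5-C8 is the moving part.

B: Where do the figures come from?

A: OrbMol v2 (a neural network potential) supplied geometries and energies.

B: What does the motion look like?

A: The step is the passage of two linked aromatic rings through a common plane.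

B: Which atoms flank that bond?

A: Of the four atoms beside the axis, C2 belongs to a fused ring, C9 bears a hydrogen, C7 bears a methoxy group and C10 bears a hydrogen. In the flat form C7 lines up with C9, and C10 with C2.

B: The forecaster, working from the drawing alone, took the methyl group in its peri-like position beyond C2 as the main feature and judged the sugar too far away to matter much. O3 passing H9 looked like a mild contact, the forecaster reasoned, because the exterior angles of a five-membered ring splay substituents apart and the oxygen was small. The harder contact, in this view, was H10 being driven into that methyl, and this hydrogen-against-methyl clash was taken to dominate the barrier. The forecaster thought that bent bonds, opened angles, a methyl turned to stagger H1 and some puckering would relieve it. This passage still seemed the easier of the pair, as the alternative pushed the methoxy group into the methyl. The forecaster therefore expected a moderate barrier, above that of a singly ortho-substituted biaryl and well below that of a locked one. For the start, the forecaster pictured rings strongly twisted by the methyl yet short of perpendicular, held there by residual conjugation and weak contacts.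

A: What came out of the calculation?

B: Numbers mean gas-phase electronic energy, counted from the starting form.

A: The calculation returns a barrier of 8.4 kcal/mol.

B: The barrier rests on one initial conformer.

A: How did the forecast do on that figure?

B: On the barrier the forecaster named 12.0 kcal/mol, which is 3.6 kcal/mol too high.

A: How do the ends compare?

B: The end lies at 0.1 kcal/mol against the start, which counts as level.

A: What happens to the angle between the rings?

B: The twist about C5-C8 reads 0° in the transition structure, against about 50° in the form it leaves and about 50° in the form it reaches. The guess for the twist at the start, 65°, lay about 15° too wide.

A: Which contacts appear along the way?

B: Where C7 passes C9, the nearest approach is O3···H9 at 2.05 Å. On the edge where C10 faces C2, the closest contact at the saddle point is H10···H1 at 1.92 Å.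

A: What does the bond itself do?

B: At the saddle point C5-C8 stands at 1.49 Å; it is 1.48 Å in the form it leaves and 1.48 Å in the form it reaches. The angle C5-C8-C2 goes from 128° through 132° in the transition structure to 128°. At the saddle point the dihedral angle C7-C5-C8-C2 comes to 180°.

A: Does that cover every route?

B: The passage with C7 facing C2 was not computed.

A: What stands behind those figures?

B: The potential was trained to match ωB97M-V/def2-TZVPD.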